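The reactant end of the path holds the two partners as drawn, and the whole step reads `O=C1CC[N+:3](=[CH2:9])[N-:2]1.CO/[CH:8]=[CH:7]/C>>CO[C@@H:8]1[CH2:9][N:3]2CCC(=O)[N:2]2[C@H:7]1C`. The step drawn here, read from left to right, is a 1,3-dipolar cycloaddition of an azomethine imine to an alkene.

The first partner, `[CH2:9]=[N+:3]1CCC(=O)[N-:2]1`, is a five-membered ring with two adjacent nitrogens, a carbonyl group and two methylene groups. N2 carries a formal negative charge and is bonded to the carbonyl carbon; N3 carries a formal positive charge and holds C9, a methylene end outside the ring, through a double bond. The second partner, `C/[CH:7]=[CH:8]/OC`, is an alkene: C8 bears the methoxy group and C7 the methyl group.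

Two bonds form in the drawing. C9-C8 forms between the methylene end and the carbon with the methoxy group, and N2-C7 forms between the negatively charged nitrogen and the carbon with the methyl group. C9-N3 drops to a single bond, and C8-C7 drops to a single bond. The ring that closes runs through C9, C8, C7, N2 and N3. The drawn product has two five-membered rings that share both nitrogens, and it carries no formal charge. The methoxy group stays on C8 and the methyl group on C7 in the drawn product. The path computed here has the endo shape at its transition state, with the methyl group on C7 as the reference group.

What follows is electronic energy at B3LYP-D3(BJ)/def2-SVP in the gas phase, with each barrier counted from the complex of the two partners, wherever nothing else is named. The bond orders are of Wiberg's kind, in the IAO basis. How far apart do C9 and C8, and N2 and C7, stand near the reactant end of the stretch? The point at 1% of the stretch of the path in which the bonds change has an electronic energy at B3LYP-D3(BJ)/def2-SVP in the gas phase of 8.0 kcal/mol above the complex of the two partners, with 2.67 Å for C9-C8 (bond order 0.06), 2.64 Å for N2-C7 (0.05).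

The path has a single stage. Where does the transition state lie? 45% of the stretch of the path in which the bonds change lies before the transition state. Turning to C9-C8 and N2-C7, the point at 45% of the stretch of the path in which the bonds change has an electronic energy at B3LYP-D3(BJ)/def2-SVP in the gas phase of 21.2 kcal/mol above the complex of the two partners, with 2.07 Å for C9-C8 (bond order 0.47), 2.23 Å for N2-C7 (0.33).

How high is the barrier? The calculation gives a 21.2 kcal/mol barrier above the complex of the two partners, in electronic energy at B3LYP-D3(BJ)/def2-SVP in the gas phase. Beside it stands a 24.3 kcal/mol barrier above the complex of the two partners, in electronic energy at ωB97M-V/def2-TZVP//B3LYP-D3(BJ)/def2-SVP in the gas phase.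

How far have the two forming bonds come at the transition state? The two forming bonds have made 41% of their change in bond order at the transition state, on average: by that measure (under 40% early, over 60% late) it is central; where it lies on the way, in per cent of the stretch, is another measure.

From the point at 45% of the stretch of the path in which the bonds change, the energy has 50.5 kcal/mol yet to fall to the minimum at the product end of the path. The step has a -29.3 kcal/mol reaction energy between the minima at the two ends of the path, in electronic energy at B3LYP-D3(BJ)/def2-SVP in the gas phase.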